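Reading `C[C:2]1(C)[CH:6]=[CH:8][C:4](c2ccccc2)=[CH:3][S:5]1>>C[C:2](C)=[CH:6]/[CH:8]=[C:4](/c1ccccc1)[CH:3]=[S:5]` as a synthetic chemist, the bond that has to break is S5-C2, and the drawing shows no new link between atoms that were unbonded. S5, C2, C6, C8, C4 and C3 make up the six-membered ring of the reactant; C2 carries two methyl groups and C4 carries the phenyl group. With the ring open, C2-C6 rises to a double bond, C8-C4 rises to a double bond and S5-C3 rises to a double bond. C6-C8 drops to a single bond and C4-C3 drops to a single bond. The step drawn here, read from left to right, is a six-electron ring opening of a 2H-thiopyran, in which the bond from sulfur to the saturated ring carbon breaks, to an open-chain thiocarbonyl compound with a cis middle double bond.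

The saddle point and the minima on both sides were optimised at B3LYP-D3(BJ)/def2-SVP, and every other level named here is a single point on those optimised structures. How high is the barrier to this opening, and how far does that number differ from one level to another? How much energy separates the two ends of the step?

For the numbers, unless something else is named, an energy here is an electronic energy at B3LYP-D3(BJ)/def2-SVP in the gas phase, and a barrier is counted from the reactant at its lowest located minimum. The opening costs a barrier of 23.8 kcal/mol in electronic energy above the reactant at its lowest located minimum at B3LYP-D3(BJ)/def2-SVP in the gas phase. A single point brings a barrier of 30.7 kcal/mol in electronic energy above the reactant at its lowest located minimum at M06-2X/def2-TZVP//B3LYP-D3(BJ)/def2-SVP in the gas phase. Another one brings a barrier of 28.8 kcal/mol in electronic energy above the reactant at its lowest located minimum at PBE0-D3(BJ)/def2-TZVP//B3LYP-D3(BJ)/def2-SVP in the gas phase. Next comes one method at two basis sets. Its first single point returns a barrier of 29.8 kcal/mol in electronic energy above the reactant at its lowest located minimum at ωB97X-D/def2-SVP//B3LYP-D3(BJ)/def2-SVP in the gas phase, and its second returns a barrier of 30.6 kcal/mol in electronic energy above the reactant at its lowest located minimum at ωB97X-D/def2-TZVP//B3LYP-D3(BJ)/def2-SVP in the gas phase. The remaining single point returns a barrier of 32.0 kcal/mol in electronic energy above the reactant at its lowest located minimum at ωB97M-V/def2-TZVP//B3LYP-D3(BJ)/def2-SVP in the gas phase.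

Now the open-chain product. For this end of the step, the calculation has a reaction energy of 13.4 kcal/mol in electronic energy between the reactant and the product, each at its lowest located minimum at B3LYP-D3(BJ)/def2-SVP in the gas phase. The single points in the same sequence start with a reaction energy of 18.0 kcal/mol in electronic energy between the reactant and the product, each at its lowest located minimum at M06-2X/def2-TZVP//B3LYP-D3(BJ)/def2-SVP in the gas phase. Then comes a reaction energy of 18.2 kcal/mol in electronic energy between the reactant and the product, each at its lowest located minimum at PBE0-D3(BJ)/def2-TZVP//B3LYP-D3(BJ)/def2-SVP in the gas phase. The method at two basis sets has a reaction energy of 17.6 kcal/mol in electronic energy between the reactant and the product, each at its lowest located minimum at ωB97X-D/def2-SVP//B3LYP-D3(BJ)/def2-SVP in the gas phase, and then a reaction energy of 17.3 kcal/mol in electronic energy between the reactant and the product, each at its lowest located minimum at ωB97X-D/def2-TZVP//B3LYP-D3(BJ)/def2-SVP in the gas phase. The sequence closes with a reaction energy of 19.7 kcal/mol in electronic energy between the reactant and the product, each at its lowest located minimum at ωB97M-V/def2-TZVP//B3LYP-D3(BJ)/def2-SVP in the gas phase.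

Back to the barrier, and to the shift at each single point against the level that found the structures. In electronic energy in the gas phase, the change from B3LYP-D3(BJ)/def2-SVP to M06-2X/def2-TZVP//B3LYP-D3(BJ)/def2-SVP raises the barrier, counted from the reactant at its lowest located minimum, by 6.9 kcal/mol. For the next single point, in electronic energy in the gas phase, the change from B3LYP-D3(BJ)/def2-SVP to PBE0-D3(BJ)/def2-TZVP//B3LYP-D3(BJ)/def2-SVP raises the barrier, counted from the reactant at its lowest located minimum, by 5.0 kcal/mol. With the first basis set of the pair, in electronic energy in the gas phase, the change from B3LYP-D3(BJ)/def2-SVP to ωB97X-D/def2-SVP//B3LYP-D3(BJ)/def2-SVP raises the barrier, counted from the reactant at its lowest located minimum, by 6.0 kcal/mol. With the second, in electronic energy in the gas phase, the change from B3LYP-D3(BJ)/def2-SVP to ωB97X-D/def2-TZVP//B3LYP-D3(BJ)/def2-SVP raises the barrier, counted from the reactant at its lowest located minimum, by 6.8 kcal/mol. The remaining shift is this one: in electronic energy in the gas phase, the change from B3LYP-D3(BJ)/def2-SVP to ωB97M-V/def2-TZVP//B3LYP-D3(BJ)/def2-SVP raises the barrier, counted from the reactant at its lowest located minimum, by 8.2 kcal/mol.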